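What is actually on the page? The step to examine is `C[C:2](=O)[O:6]/[C:9](C)=[CH:7]\[C:5](C1OCCO1)=[O:8]>>C[C:2](=O)[O:8]/[C:5](C1OCCO1)=[CH:7]\[C:9](C)=[O:6]`. On the left, C2 is the carbonyl carbon of an acetyl group, and it is bound to O6. O6 sits on C9, which also bears a methyl group and is doubly bound to C7. C7 carries one hydrogen and links C9 to C5. C5 holds the carbonyl oxygen O8 and a ring as well. That ring has five members, two of them oxygen.

Reading across to the right, O8-C2 forms and O6-C2 breaks in the same step. C5-C7 rises to a double bond and C9-O6 rises to a double bond, while O8-C5 drops to a single bond and C7-C9 drops to a single bond. The acetyl group has moved from one oxygen to the other. The step drawn here, read from left to right, is a 1,5-shift of an acyl group between the two oxygens of an enol ester of a 1,3-dicarbonyl compound.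

What has to be known now? How high is the barrier, and what exactly does that word refer to: which kind of energy, counted from which point?

The terms must be fixed before any figure: the level is ωB97M-V/def2-TZVP//B3LYP-D3(BJ)/def2-SVP in the gas phase and the energies are given in electronic energy, unless something else is named; a barrier is counted from the reactant at its lowest located minimum. On those terms the step faces a 14.6 kcal/mol barrier in electronic energy above the reactant at its lowest located minimum at ωB97M-V/def2-TZVP//B3LYP-D3(BJ)/def2-SVP in the gas phase.

Is that the figure to quote? Each further kind of energy has to be checked in turn. Including zero-point energy yields a 14.0 kcal/mol barrier in electronic energy with zero-point energy above the reactant at its lowest located minimum at ωB97M-V/def2-TZVP//B3LYP-D3(BJ)/def2-SVP in the gas phase. Enthalpy comes next, with a 13.6 kcal/mol barrier in enthalpy above the reactant at its lowest located minimum at ωB97M-V/def2-TZVP//B3LYP-D3(BJ)/def2-SVP in the gas phase. Going from electronic energy to enthalpy at B3LYP-D3(BJ)/def2-SVP in the gas phase lowers the barrier, counted from the reactant at its lowest located minimum, by 1.1 kcal/mol.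

What, then, is meant by free energy here? The free energy of activation is the gap in free energy between the saddle point and the starting minimum, the quantity that enters a rate expression. Harmonic vibrations yield a 14.9 kcal/mol barrier in free energy (harmonic, 1 atm) above the reactant at its lowest located minimum at ωB97M-V/def2-TZVP//B3LYP-D3(BJ)/def2-SVP in the gas phase.

What of the low modes? Their treatment after Grimme brings a 14.7 kcal/mol barrier in free energy (low modes after Grimme, 1 atm) above the reactant at its lowest located minimum at ωB97M-V/def2-TZVP//B3LYP-D3(BJ)/def2-SVP in the gas phase. Going from electronic energy to free energy (low modes after Grimme, 1 atm) at B3LYP-D3(BJ)/def2-SVP in the gas phase moves the barrier, counted from the reactant at its lowest located minimum, by 0.1 kcal/mol, which counts as about the same.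

And the standard state? For harmonic modes the molar state brings a 14.9 kcal/mol barrier in free energy (harmonic, 1 M) above the reactant at its lowest located minimum at ωB97M-V/def2-TZVP//B3LYP-D3(BJ)/def2-SVP in the gas phase. For low modes after Grimme it brings a 14.7 kcal/mol barrier in free energy (low modes after Grimme, 1 M) above the reactant at its lowest located minimum at ωB97M-V/def2-TZVP//B3LYP-D3(BJ)/def2-SVP in the gas phase.

From where does the count start? One molecule is drawn on the left, with no partner. The minimum at the reactant end of the path is a starting point of its own, and from it the step faces a 14.6 kcal/mol barrier in electronic energy above the minimum at the reactant end of the path at ωB97M-V/def2-TZVP//B3LYP-D3(BJ)/def2-SVP in the gas phase.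

Where does the step lead? The step has a -2.0 kcal/mol reaction energy in electronic energy between the minima at the two ends of the path at ωB97M-V/def2-TZVP//B3LYP-D3(BJ)/def2-SVP in the gas phase. The path also shows a -2.1 kcal/mol reaction energy in electronic energy between the minima at the two ends of the path at B3LYP-D3(BJ)/def2-SVP in the gas phase.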